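Question: for the step `C=[CH2:2].[H]/[N:10]=[CH:1]/[CH2:5][OH:4]>>[O:4]=[CH2:5].C=[CH:2][CH2:1][NH2:10]`, say which bonds change, in what sequence they change along the path, where the transition state lies and what the barrier is.

Start with the drawn structures. The first reactant, `C=[CH2:2]`, is a two-carbon alkene; C2 is one of its carbons and carries H2. The second reactant, `[H]/[N:10]=[CH:1]/[CH2:5][OH:4]`, has the imine carbon C1 doubly bonded to N10, which bears one hydrogen of its own. C1 is also joined to the methylene carbon C5, and C5 carries the hydroxyl group made of O4 and H4. The products are `[CH2:5]=[O:4]`, built from C5 and O4, and `C=[CH:2][CH2:1][NH2:10]`, in which C1 is tied to C2, to H2 and to an amino nitrogen. Reading one side against the other gives the list of changes. N10-H4 forms, C1-H2 forms and C1-C2 forms. O4-H4 breaks, C5-C1 breaks and C2-H2 breaks. C5-O4 rises to a double bond, and C1-N10 drops to a single bond.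

From the structures alone, the forecaster reasoned that two separate events are packed into this step. It pictured the hydroxyl hydrogen moving to nitrogen while the imine partner sheds its oxygen-bearing carbon, which would leave C1 as an amino-substituted carbene. The forecaster thought that the remaining changes amount to that carbene inserting into a vinylic bond of the alkene. It reasoned that the fragmentation should come before the insertion, since C1 would only be able to attack the alkene once it is rid of C5. The forecaster therefore expected C5-C1 to change before C2-H2. It expected one saddle point belonging to the fragmentation, and it thought that the capture by the alkene would then run on with no further barrier and no minimum between the two stages. The forecaster judged that the cleavage of a carbon-carbon bond would be only partly repaid by the new carbonyl group and by the amino group next to C1, and it expected the barrier to be set by that cost. With the earlier group of changes done and the other untouched at the saddle, the forecaster expected a central transition state.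

Now the path itself, with two conventions in place: the level is B3LYP-D3(BJ)/def2-SVP in the gas phase and the energies are given in electronic energy, unless something else is named; a barrier is counted from the complex of the two partners. Further, by bond order is meant the Wiberg bond order in the IAO basis, by charge the IAO charge.

At the middle of the stretch, look at the bonds of H4 and at C5-C1 on one side, and at the contacts of C1 with the alkene on the other: 50% into the stretch of the path in which the bonds change, the electronic energy at B3LYP-D3(BJ)/def2-SVP in the gas phase stands at 51.7 kcal/mol above the complex of the two partners; N10-H4 is 1.04 Å long (bond order 0.82), C1-H2 is 2.14 Å long (0.03), C1-C2 is 2.88 Å long (0.03), O4-H4 is 1.90 Å long (0.06), C5-C1 is 2.50 Å long (0.22), C2-H2 is 1.10 Å long (0.92).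

The next thing to locate is the top of the profile, and the transition state lies at 86% of the stretch of the path in which the bonds change. On its position, the blind forecast that the transition state would be central does not hold: judged by how far the bond changes have come, the transition state is late.

Beyond the top, the bonds to inspect are those of H2 and the new carbon-carbon contact: 98% into the stretch of the path in which the bonds change, the electronic energy at B3LYP-D3(BJ)/def2-SVP in the gas phase stands at 48.8 kcal/mol above the complex of the two partners; N10-H4 is 1.01 Å long (bond order 0.88), C1-H2 is 1.09 Å long (0.92), C1-C2 is 2.03 Å long (0.77), O4-H4 is 2.05 Å long (0.03), C5-C1 is 2.79 Å long (0.03), C2-H2 is 2.08 Å long (0.01).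

As to the sequence of cleavage in the two partners, the blind forecast that C5-C1 would change before C2-H2 along the path holds: along the path C5-C1 changes before C2-H2. The forecast that the path would run in two stages holds: the path runs in two stages through a single transition state, with no minimum between them.

What remains is the height of the climb. The calculation finds a 75.7 kcal/mol barrier in electronic energy above the complex of the two partners at B3LYP-D3(BJ)/def2-SVP in the gas phase, and single-point refinement on the same geometries yields an 81.0 kcal/mol barrier in electronic energy above the complex of the two partners at ωB97M-V/def2-TZVP//B3LYP-D3(BJ)/def2-SVP in the gas phase. For the barrier, the blind forecast of 55.0 kcal/mol for the barrier in electronic energy above the complex of the two partners at B3LYP-D3(BJ)/def2-SVP in the gas phase was 20.7 kcal/mol too low.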